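`O[C:1]1([OH:11])C[CH2:6]1.[N:12]#[N:13]>>O[C:1](C[CH2:6]/[N:12]=[N:13]\[H])=[O:11]` is the first reaction. `N=[C:9]=[CH2:3].C=C(C)[C:2](=O)[CH3:4]>>[H]/N=[C:9](/[CH2:3][C:2](=O)C(=C)C)[CH3:4]` is the second reaction. Labels in each drawing mark the atoms at which bonds change, and every species in both drawings is neutral.

The first reaction starts from a three-membered ring. `O[C:1]1([OH:11])C[CH2:6]1` is a cyclopropane in which the ring carbon C1 carries two hydroxy groups; the ring is completed by an unlabelled methylene carbon and by the methylene carbon C6. One of the hydroxy groups takes part, with its oxygen labelled O11 and its hydrogen named H11, while the other stays as drawn. Beside the ring stands molecular nitrogen, `[N:12]#[N:13]`, in which N12 and N13 are joined by a triple bond.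

Across the arrow, the ring is gone. C6-C1 breaks, and that opens the ring at C1. C6-N12 forms, which ties the former ring carbon C6 to nitrogen. O11-H11 breaks and N13-H11 forms, taking H11 from oxygen to the outer nitrogen. C1-O11 rises to a double bond, and N12-N13 drops to a double bond. The drawn product, `O[C:1](C[CH2:6]/[N:12]=[N:13]\[H])=[O:11]`, is an open chain. C1 has become the carbon of a carboxylic acid group, which holds the untouched hydroxy group and the new carbonyl oxygen O11. The unlabelled methylene carbon links C1 to C6, and C6 carries N12, which is double-bonded to N13, with the former H11 at the end of the chain. Two bonds form and two break, and the reacting atoms H11, O11, C1, C6, N12 and N13 form a ring of six atoms in the transition state.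

Each barrier is counted from the separated molecules; all stand at ωB97M-V/def2-TZVP on geometries from B3LYP-D3(BJ)/def2-SVP in the gas phase. A frequency calculation at B3LYP-D3(BJ)/def2-SVP gives the zero-point and thermal terms; the temperature is 298.15 K. The first reaction's barrier in kcal/mol: electronic energy 65.6; with zero-point energy 64.0; enthalpy 63.1; free energy (harmonic, 1 atm) 73.1; free energy (low modes after Grimme, 1 M) 71.3.

The second reaction has open chains on both sides of its arrow. `N=[C:9]=[CH2:3]` is a ketenimine: C9 stands in the middle, with a double bond to the terminal methylene carbon C3 and a double bond to a nitrogen that bears a hydrogen. `C=C(C)[C:2](=O)[CH3:4]` is an unsaturated ketone. Its carbonyl carbon C2 holds the methyl carbon C4 on one side and, on the other, a carbon that bears a methyl group and a terminal carbon-carbon double bond.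

C4-C2 breaks and C4-C9 forms, which carries the methyl group C4 from the carbonyl carbon to C9. C3-C2 forms, so the methylene carbon C3 takes the place of that methyl group on C2. C3-C9 drops to a single bond. The drawn product, `[H]/N=[C:9](/[CH2:3][C:2](=O)C(=C)C)[CH3:4]`, is an imine joined to a ketone: C9 keeps its double bond to the nitrogen and now carries C4 and C3, and C3 leads on to the carbonyl carbon C2. The carbon-oxygen double bond at C2 and the terminal carbon-carbon double bond stay as they were drawn. Two bonds form and one breaks, and the reacting atoms C2, C3, C9 and C4 form a ring of four atoms in the transition state.

The barrier of the second reaction, kind by kind, in kcal/mol: 65.9 (electronic energy), 66.0 (with zero-point energy), 65.1 (enthalpy), 78.4 (free energy, harmonic, 1 atm), 76.8 (free energy, low modes after Grimme, 1 M). Moving the standard state from 1 atm to 1 M lowers both free-energy barriers by 1.9 kcal/mol at 298.15 K (RT ln 24.46): in each reaction two molecules become one saddle point. Apart from the standard state, the last step moves the first reaction's barrier by +0.1 and the second's by +0.3 kcal/mol: the low modes' treatment after Grimme.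

The two drawings share a few features. In each, a carbon-carbon bond is lost at a carbon that bears oxygen, and a carbon that was bonded there ends up bonded to a new partner. Each product holds a carbonyl group and a nitrogen that bears a hydrogen. The carbonyl group of the ketone is present from the start, whereas the carbonyl group of the acid appears across the arrow. A ring opens in one drawing alone, and a new bond between carbon and nitrogen appears in that drawing alone. The drawing with the ring also moves the hydrogen H11 from oxygen to nitrogen. In the drawing of the second reaction all named atoms are carbon, and the hydrogen on the nitrogen stays in place.

Side by side, one or more of the bonds that form or break in the first reaction end at a hydrogen atom, in the second reaction none does; both start from two molecules and end as one; the two are paired because their electronic barriers lie within 5.0 kcal/mol, their heavy atoms within three, they share no molecule and are not of one class. The two barriers, within 1.0 kcal/mol of each other in electronic energy, lie 5.5 kcal/mol apart in free energy (low modes after Grimme, 1 M), the second reaction's the higher. Zero-point energy changes the first reaction's barrier less the second's by -1.7, the step to enthalpy by 0.0, the step to free energy by -3.3 and the last step by -0.2 kcal/mol: -5.2 kcal/mol in all, from -0.3 kcal/mol in electronic energy to -5.5 kcal/mol in free energy (low modes after Grimme, 1 M); a plus raises the first reaction's barrier against the second's. No other step moves the gap as far as the step to free energy does; that step leads in 42 of every 100 pairs of this kind (a hydrogen at the changing bonds in one reaction alone; both from two molecules to one) chosen as this one is, computed alike, in which one step leads at all. From enthalpy to free energy (harmonic, 1 atm) the second reaction's barrier shifts by +13.3 and the first reaction's by +10.0 kcal/mol; 3.3 kcal/mol lies between the two steps, and the higher one is the second reaction's. The first reaction's step from enthalpy to free energy (harmonic, 1 atm), +10.0 kcal/mol, by its parts: +10.4 from translation, +1.9 from rotation, -2.3 kcal/mol from vibrations. The second reaction: translation +10.7, rotation +5.4, vibrations -2.8 kcal/mol: together the step of +13.3 kcal/mol from enthalpy to free energy (harmonic, 1 atm). From the motion of whole molecules (translation and rotation) come 3.8 kcal/mol between the two steps, and 0.5 kcal/mol of that is taken back by the vibrations; in 82 of 100 pairs of this kind in which this step leads the larger of the two differences comes from the motion of whole molecules. In this pair, as in 67 of 100 of its kind, the lower zero-point step is that of the reaction with a hydrogen among the atoms whose bonds form or break; here every pair of the kind is counted, whichever step leads, and only the two zero-point steps are compared.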